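Take this step, `C=[CH:4][N:9](N)C[CH:2]=[O:7]>>C=[CH:4][O:7][CH:2]1C[N:9]1N`: how far does its barrier depend on the kind of calculation, and what should I allow for on a next step of its class?

Two bonds have to be made, N9-C2 and C4-O7, one has to be broken, N9-C4, and C2-O7 drops to a single bond in the same step. By its class are meant the steps of two public data sets, computed anew, that share its pattern of bonds formed, broken and changed in order between the same elements.

Let us read the reactant along its chain. N9 carries three groups: an amino group, a vinyl group joined through C4, and a methylene group that leads on to C2. C2 is the carbon of an aldehyde: it bears one hydrogen, that methylene group and a double bond to O7. O7 has no other neighbour. C4 bears one hydrogen and a double bond to the terminal methylene carbon, and that double bond stands in the reactant and in the product alike.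

N9 and C2 stand two bonds apart, linked through the methylene carbon between them. C4 and O7 stand four bonds apart along the chain, through N9, that methylene carbon and C2. The vinyl group changes its partner: N9-C4 is lost and C4-O7 is a new bond. At the saddle point the reacting atoms N9, C2, O7 and C4 form a ring of four atoms. No bond to hydrogen changes, and the amino nitrogen takes no part in the bond changes.

The product is an isomer of the reactant. New in it is a three-membered ring of N9, C2 and the methylene carbon, with the amino group on N9, and C2 now bears an ether oxygen, O7, which carries the vinyl group.

Barriers from the minimum at the reactant end of the path, in electronic energy, in the gas phase, on geometries optimised at B3LYP-D3(BJ)/def2-SVP. +0.7 kcal/mol: by so much this step's barrier moves from M06-2X/def2-TZVP, 79.1 kcal/mol, to ωB97M-V/def2-TZVP, 79.8 kcal/mol. The class's own record, 96 steps computed alike: a median move of -0.6 kcal/mol, eight of ten from -2.4 kcal/mol to +0.5 kcal/mol: this step lies over the upper end of that span. A next step of this class computed alike: its barrier at M06-2X/def2-TZVP plus the class's median, give or take 1.8 kcal/mol, is what to expect at ωB97M-V/def2-TZVP: it held in eight of ten or more of these steps. On this step itself 79.1 kcal/mol with the median added gives 78.5 kcal/mol, 1.3 kcal/mol from the 79.8 kcal/mol at ωB97M-V/def2-TZVP: within that allowance; that allowance is the span's longer side: a step can lie beyond the nearer end of the span and within the allowance; with nothing added the two barriers lie 0.7 kcal/mol apart; this step is itself among the 96 steps counted.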